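A: Take `C[C:3](C)=[CH:2][O:8][C:7](N)=O>>C[C:3](C)([C:7](N)=O)[CH:2]=[O:8]`. The forecaster reasoned that the carbamoyl carbon C7 would migrate from O8 to C3.

B: What is attached to the atoms in play?

A: C7 carries an amino group and a carbonyl oxygen. C3 carries two methyl groups and is doubly bonded to C2, and C2 is joined to O8. On the way to the drawn product C7-C3 forms and C7-O8 breaks, C2-O8 rises to a double bond and C3-C2 drops to a single bond.

B: The reacting atoms C7, C3, C2 and O8 then form a ring of four atoms at the transition state. How costly should that be?

A: The forecaster expected a shift through such a ring to be hard to reach. It reasoned that the migrating atom would have to bridge C3 and O8 at a cost in energy.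

B: Anything to offset it?

A: The forecaster assumed that the amino group and the carbonyl oxygen on C7 would stabilise charge at that centre. It pictured some ion-pair character at the saddle point. From the cost of the ring and this help the forecaster inferred its barrier.

B: And the shape at the top?

A: The forecaster expected the breaking C7-O8 to be clearly stretched. It thought the forming C7-C3 would still be long, with both partial bonds weak in a ring of this kind. The forecaster concluded that the saddle point would be central.

B: Then the lengths. What does the calculation have for the bond that breaks?

A: The optimised structures have a C7-O8 distance of 1.37 Å at the reactant end of the path and a C7-O8 distance of 1.98 Å at the transition state. The forecast of 2.00 Å for C7-O8 is 0.02 Å longer than the calculated value and counts as a hit.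

B: And C7-C3?

A: The computed geometry has a C7-C3 distance of 2.43 Å. The forecast of 2.20 Å for C7-C3 is 0.23 Å shorter than the calculated value. Next comes a C7-C3 distance of 1.56 Å at the product end of the path.

B: How high is the climb?

A: The level is ωB97M-V/def2-TZVP//B3LYP-D3(BJ)/def2-SVP in the gas phase and the energies are given in electronic energy, unless something else is named; a barrier is counted from the minimum at the reactant end of the path. For this shift the calculation gives a 70.0 kcal/mol barrier in electronic energy above the minimum at the reactant end of the path at ωB97M-V/def2-TZVP//B3LYP-D3(BJ)/def2-SVP in the gas phase. The blind forecast of 42.0 kcal/mol for the barrier in electronic energy above the minimum at the reactant end of the path at ωB97M-V/def2-TZVP//B3LYP-D3(BJ)/def2-SVP in the gas phase lies 28.0 kcal/mol under the calculated value.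

B: And the two ends of the path, set against each other?

A: Here the calculation arrives at a reaction energy in electronic energy between the minima at the two ends of the path at ωB97M-V/def2-TZVP//B3LYP-D3(BJ)/def2-SVP in the gas phase that comes to -1.9 kcal/mol.

B: What do the bonds themselves look like at the top?

A: The bond orders are of Wiberg's kind, in the IAO basis and the charges are IAO charges, at B3LYP-D3(BJ)/def2-SVP. The two bonds to C7 stand as C7-C3 with a bond order of 0.14 at the transition state and C7-O8 with a bond order of 0.24. The pair on C2 stand as C2-O8 with a bond order of 1.13 and C3-C2 with a bond order of 1.31.

B: And the charges on the oxygen and the migrating carbon?

A: For the oxygen there is O8 with a charge of -0.33 e at the reactant end of the path, and then O8 with a charge of -0.57 e at the transition state. The migrating carbon shows C7 with a charge of 0.58 e at the reactant end of the path, and then C7 with a charge of 0.54 e at the transition state.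

B: Which of the two bonds to C7 has moved further?

A: C7-O8 has made 77% of its change in bond order, and C7-C3 has made 13% of its change in bond order. C7-O8 is further along than C7-C3 at the transition state, with a synchronicity of 0.30 at the transition state.

B: And the path as a whole?

A: The path runs in one stage. On average the two forming and breaking bonds stand at 45% of their change in bond order at the transition state. As for position, the blind forecast that the transition state would be central holds: the transition state is central.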